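Let us put the step on the board: `O=[N+]([O-])c1ccc([C:5]#[N+:9][O-:2])cc1.FC(F)(F)[C:7]#[CH:1]>>O=[N+]([O-])c1ccc(-[c:5]2[n:9][o:2][cH:1][c:7]2C(F)(F)F)cc1`. We start with what sits on the reacting atoms. C5 carries a benzene ring, and that ring bears a nitro group at the position opposite C5. C5 is bonded to N9, and N9 to O2; N9 has the positive formal charge and O2 the negative one. In the other molecule, C7 and C1 are the two ends of a carbon-carbon triple bond. C7 carries the trifluoromethyl group and C1 carries a hydrogen. Two bonds form, C5-C7 and O2-C1, and the product has a five-membered ring of C5, N9, O2, C1 and C7, with the trifluoromethyl group on C7, next to C5.

The step drawn here, read from left to right, is a 1,3-dipolar cycloaddition of a nitrile oxide to an alkyne.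

We locate the saddle point and the minima on both sides at B3LYP-D3(BJ)/def2-SVP in gas phase. At the saddle point, the reacting atoms form a ring of five atoms. Every other level here is a single point on those same structures. So what does a change of level do to the barrier for this step? And how high is the barrier at each level? We need our convention on the board before any number. Unless something else is named, an energy here is an electronic energy at B3LYP-D3(BJ)/def2-SVP in the gas phase and a barrier is counted from the separated molecules.

We begin with the change of basis set alone. Going from B3LYP-D3(BJ)/def2-SVP to B3LYP-D3(BJ)/def2-TZVP//B3LYP-D3(BJ)/def2-SVP, in electronic energy in the gas phase, raises the barrier, counted from the separated molecules, by 3.7 kcal/mol. Next, we change functional and basis set at once. Going from B3LYP-D3(BJ)/def2-SVP to M06-2X/6-311+G(d,p)//B3LYP-D3(BJ)/def2-SVP, in electronic energy in the gas phase, raises the barrier, counted from the separated molecules, by 4.9 kcal/mol.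

Now the barriers themselves, in the same order. At the geometry's own level, the calculation has a barrier that comes to 7.5 kcal/mol in electronic energy above the separated molecules at B3LYP-D3(BJ)/def2-SVP in the gas phase. The first single point shows a barrier that comes to 11.2 kcal/mol in electronic energy above the separated molecules at B3LYP-D3(BJ)/def2-TZVP//B3LYP-D3(BJ)/def2-SVP in the gas phase. The second single point shows a barrier that comes to 12.4 kcal/mol in electronic energy above the separated molecules at M06-2X/6-311+G(d,p)//B3LYP-D3(BJ)/def2-SVP in the gas phase.

What about the two ends of the step, the reactants and the product? The geometry's own level has a -86.0 kcal/mol reaction energy in electronic energy between the separate, relaxed molecules of the two sides at B3LYP-D3(BJ)/def2-SVP in the gas phase. On the first single point, the step shows a -78.8 kcal/mol reaction energy in electronic energy between the separate, relaxed molecules of the two sides at B3LYP-D3(BJ)/def2-TZVP//B3LYP-D3(BJ)/def2-SVP in the gas phase. On the second, the step shows a -86.7 kcal/mol reaction energy in electronic energy between the separate, relaxed molecules of the two sides at M06-2X/6-311+G(d,p)//B3LYP-D3(BJ)/def2-SVP in the gas phase.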